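Look at the board with me: `C[S:1]Cc1ccoc1.C#C[CH2:4][Br:3]>>C#C[CH2:4][S@+:1](C)Cc1ccoc1.[Br-:3]`. The forecaster thought of the sulfur as a soft, neutral attacker of moderate strength. It reasoned that two simple alkyl groups would leave the sulfur lone pairs available. What about the other molecule? The forecaster expected the alkyne beside C4 to behave like an allylic or benzylic activator, and it expected bromide to be a good leaving group. How high should the barrier be, then? The forecaster reasoned that the alkyne should lower it relative to a plain primary alkyl bromide. It judged that this activation should push the barrier toward the lower end of the range it had in mind for a neutral sulfide. And the geometry? The forecaster expected S1-C4 to be well contracted at the saddle point, though still longer than a finished sulfonium bond. It expected C4-Br3 to be noticeably stretched beyond its normal length. The forecaster pictured roughly equal fractional progress in the two bonds and concluded that the transition state would be central.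

Now go back to the drawing and read what it gives you. As drawn, from left to right, this step is a bimolecular alkylation of a sulfide by an alkyl halide to a sulfonium salt. Partner A is `C[S:1]Cc1ccoc1`, which bears S1, and partner B is `C#C[CH2:4][Br:3]`, which bears Br3 and C4. S1 carries a methyl group and a methylene group attached to a furan ring, and C4 sits between Br3 and the alkyne. Keep your eye on two bonds: S1-C4 forms and C4-Br3 breaks. On the right of the arrow, S1 carries three carbon groups and a formal positive charge, and Br3 stands alone as an anion.

Begin with the new bond. The optimised structures give S1-C4 at 1.85 Å at the product end of the path and S1-C4 at 2.56 Å at the transition state. The forecast of 2.32 Å for S1-C4 was 0.24 Å too short. Turn now to the bond to bromine, where you find C4-Br3 at 2.00 Å at the reactant end of the path and C4-Br3 at 2.58 Å at the transition state. The forecast of 2.42 Å for C4-Br3 was 0.16 Å too short.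

How far has each bond come? You need a scale for that, and here it is: charges are IAO charges and bond orders are Wiberg bond orders in the IAO basis, at B3LYP-D3(BJ)/ma-def2-SVP (with p functions on hydrogen). The saddle point carries a bond order of 0.34 for S1-C4 at the transition state and a bond order of 0.40 for C4-Br3. S1-C4 stands at 36% of its change in bond order, and C4-Br3 stands at 58% of its change in bond order. That is less even progress than the forecaster pictured, with C4-Br3 ahead of S1-C4. On average the two forming and breaking bonds stand at 47% of their change in bond order, and the calculation adds a synchronicity of 0.76 at the transition state. The blind forecast that the transition state would be central holds: the saddle point is central. The path runs in one stage. The three reacting atoms make an angle S1-C4-Br3 of 164° at the transition state. And the charge, where has it gone? Partner A has given up 0.34 e of charge at the transition state, and partner B has taken up 0.34 e of charge at the transition state.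

Before you touch an energy, you need the conventions: the level is ωB97M-V/def2-TZVP//B3LYP-D3(BJ)/ma-def2-SVP (with p functions on hydrogen) in a conductor-like polarizable continuum model of acetonitrile and the energies are given in electronic energy, unless something else is named; a barrier is counted from the separated molecules; the geometries were optimised in that medium too. Look at the frontier orbitals next, where the gap from the HOMO of partner B to the LUMO of partner A at B3LYP-D3(BJ)/ma-def2-SVP (with p functions on hydrogen), 7.6 eV, is larger than the gap from the HOMO of partner A to the LUMO of partner B at B3LYP-D3(BJ)/ma-def2-SVP (with p functions on hydrogen), 4.8 eV. What does it cost each molecule to reach the saddle-point geometry? The electronic distortion energy of partner A at B3LYP-D3(BJ)/ma-def2-SVP (with p functions on hydrogen) in a conductor-like polarizable continuum model of acetonitrile, 0.2 kcal/mol, is smaller than that of partner B, 19.3 kcal/mol. Now put the pieces of the barrier side by side: the 0.2 kcal/mol of electronic energy to distort partner A, the 19.3 kcal/mol of electronic energy to distort partner B and the electronic interaction energy of -12.0 kcal/mol between them add up to the barrier of 7.5 kcal/mol in electronic energy above the separated molecules at B3LYP-D3(BJ)/ma-def2-SVP (with p functions on hydrogen) in a conductor-like polarizable continuum model of acetonitrile. Across the whole step, the calculation arrives at a -6.2 kcal/mol reaction energy in electronic energy between the separate, relaxed molecules of the two sides at ωB97M-V/def2-TZVP//B3LYP-D3(BJ)/ma-def2-SVP (with p functions on hydrogen) in a conductor-like polarizable continuum model of acetonitrile. How high is the climb, then? The figure to take away from this case is a barrier of 16.9 kcal/mol in electronic energy above the separated molecules at ωB97M-V/def2-TZVP//B3LYP-D3(BJ)/ma-def2-SVP (with p functions on hydrogen) in a conductor-like polarizable continuum model of acetonitrile. The blind forecast of 17.0 kcal/mol for the barrier in electronic energy above the separated molecules at ωB97M-V/def2-TZVP//B3LYP-D3(BJ)/ma-def2-SVP (with p functions on hydrogen) in a conductor-like polarizable continuum model of acetonitrile was 0.1 kcal/mol too high, which counts as a hit.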